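`O=[C:3]1[CH2:9]/[C:6](=C\OC(F)(F)F)[O:7]1>>O=[C:3]=[O:7].FC(F)(F)OC=[C:6]=[CH2:9]`

`CC(C)O/C=[C:6]1\[CH2:9][C:3](=O)[O:7]1>>CC(C)OC=[C:6]=[CH2:9].O=[C:3]=[O:7]`

Each of the two reactions drawn here, read from left to right, is a loss of carbon dioxide from a 4-alkylidene beta-lactone to an allene.

Same in the trifluoromethoxy member and the isopropoxy member: the core. Each reactant is a four-membered lactone ring with an exocyclic carbon-carbon double bond on it. Going round the ring: C3 is the carbonyl carbon, C9 the ring methylene, C6 the ring carbon carrying the exocyclic double bond, and O7 the ring oxygen, bonded to both C6 and C3. C9-C3 breaks and O7-C6 breaks, in the same step, and that opens the ring. C9-C6 rises to a double bond, and C3-O7 rises to a double bond as well. C3, O7 and the carbonyl oxygen become carbon dioxide. C9, C6 and the exocyclic carbon make up the allene, with C9 as its methylene end and C6 as its middle carbon.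

The one change is the group on the exocyclic carbon: trifluoromethoxy in the trifluoromethoxy member, isopropoxy in the isopropoxy member. That carbon carries no label and neither breaking bond touches it. It is bonded directly to C6, so the group is attached next to a reacting atom, with its oxygen two bonds from C6. In the allene, the group stays on the end carbon opposite C9.

For either member a barrier is the height above the reactant at its lowest located minimum; which barrier is the lower is said only for gaps over 1.0 kcal/mol; every barrier below is an electronic energy at B3LYP-D3(BJ)/def2-SVP; the geometries come from the gas phase for both media.

The trifluoromethoxy member's barrier stands at 52.3 kcal/mol and the isopropoxy member's at 47.4 kcal/mol in the gas phase; between the two lies a gap of 4.9 kcal/mol, the isopropoxy member being the lower.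

In a conductor-like polarizable continuum model of toluene one finds a barrier of 52.3 kcal/mol for the trifluoromethoxy member and of 46.7 kcal/mol for the isopropoxy member, a gap of 5.6 kcal/mol with the isopropoxy member as the lower.

Going from the gas phase to the conductor-like model of toluene, the barrier of the trifluoromethoxy member moves by 0.0 kcal/mol, that of the isopropoxy member by -0.7 kcal/mol; the gap between the two, counted as the isopropoxy member's barrier less the trifluoromethoxy member's, changes from -4.9 kcal/mol to -5.6 kcal/mol, by 0.7 kcal/mol.

For the 59 pairs counted in this class, which 50 reactions make up, the median size of a barrier's move is 1.2 kcal/mol, that of a gap's move 0.7 kcal/mol; 1.2 kcal/mol or less is the move of eight gaps in ten; where the gap is called in the gas phase, in 42 pairs, the order holds in the conductor-like model of toluene in 39, turns in none and is too close to call in 3; this pair is one of those counted.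

With a further pair of the class in view, the estimate of the gap in the conductor-like model of toluene is the gap in the gas phase, to within 1.2 kcal/mol in eight cases of ten; a barrier by itself moves by 1.2 kcal/mol in the median, more than a gap (0.7 kcal/mol) but less than twice as far; the 1.2 kcal/mol comes from the spread of the gaps' moves and says nothing of the error of the continuum model.

For this pair the gap's move is 0.7 kcal/mol: within the 1.2 kcal/mol that covers eight cases of ten; the pair's order holds: the isopropoxy member has the lower barrier in the gas phase and in the conductor-like model of toluene.

How often such an estimate holds was counted on some computed cases of the class; for further cases it may hold less often.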